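Notes to self, one group changed. The formyl member as drawn: `C[C:5]#[N+:8][S-:3].C[C:9](C)=[CH:2]C=O>>C[C:5]1=[N:8][S:3][C@H:2](C=O)[C:9]1(C)C`. C5 of `C[C:5]#[N+:8][S-:3]` bonds to C9, which carries two methyl groups, and S3 bonds to C2, which carries one hydrogen and the formyl group. The cyanomethyl member is the same reaction with `C[C:9](C)=[CH:2]CC#N` in place of `C[C:9](C)=[CH:2]C=O`. The group that varies stands directly on C2, an atom that takes on a new bond. In the formyl member the carbonyl carbon is bonded to C2 itself; in the cyanomethyl member a methylene stands between C2 and the cyano group.

The forecaster reasoned that the methylene would insulate the double bond from the cyano group. It reasoned that the dipole would work mostly by donation into its partner, which would make this electron-rich alkene a poor one. The forecaster argued that the conjugated aldehyde would lower the acceptor orbital of the double bond and, mistakenly, that it would give C2 positive character for the sulfur to attack; conjugation in fact puts that character on the far carbon, C9. The forecaster expected the formyl member to have the lower barrier, and it guessed a size for the gap between the two.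

Unless something else is named, an energy here is an electronic energy at ωB97M-V/def2-TZVP on geometries from B3LYP-D3(BJ)/def2-SVP in the gas phase, and a barrier is counted from the separated molecules. The blind forecast that the formyl member would have the lower barrier holds: the barrier in electronic energy above the separated molecules at ωB97M-V/def2-TZVP//B3LYP-D3(BJ)/def2-SVP in the gas phase for the formyl member, 11.0 kcal/mol, is lower than that for the cyanomethyl member, 12.2 kcal/mol. On the size of the gap: the blind forecast of 3.0 kcal/mol for the gap by which the formyl member would lie below the other, both barriers taken in electronic energy above the separated molecules at ωB97M-V/def2-TZVP//B3LYP-D3(BJ)/def2-SVP in the gas phase, came out 1.8 kcal/mol too large, which counts as a hit. For the swap on C2 the calculation has it that the barrier in electronic energy above the separated molecules at ωB97M-V/def2-TZVP//B3LYP-D3(BJ)/def2-SVP in the gas phase of the formyl member lies 1.2 kcal/mol below that of the cyanomethyl member.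

Now each transition state. The formyl member's is s-cis, with the carbonyl oxygen on the same side of its bond to C2 as the double bond C9-C2. The group stands on C2. The bond to ask about is S3-C2. S3-C2 at the transition state of the cyanomethyl member, 2.69 Å, is shorter than that bond at the transition state of the formyl member, 2.74 Å. At the other end C9 carries its two methyl groups, and the bond there is C5-C9. C5-C9 at the transition state of the formyl member, 2.19 Å, is shorter than that bond at the transition state of the cyanomethyl member, 2.25 Å.

Now the bond orders. Bond orders are Wiberg bond orders in the IAO basis, at B3LYP-D3(BJ)/def2-SVP. Measured that way, the two members are about the same in the share of its change in bond order that C5-C9 has made and the share of its change in bond order that S3-C2 has made, all at the transition state. For the position on the path, the transition state is early in both members.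

The formyl product `CC1=NS[C@H](C=O)C1(C)C` has a five-membered ring, and so does `CC1=NS[C@H](CC#N)C1(C)C`. As for where the step ends, the reaction energy in electronic energy between the separate, relaxed molecules of the two sides at ωB97M-V/def2-TZVP//B3LYP-D3(BJ)/def2-SVP in the gas phase for the cyanomethyl member, -49.2 kcal/mol, is lower than that for the formyl member, -46.4 kcal/mol.

Does the C5-C9 distance at the transition state go along with the barrier in this pair?

In this pair the lower barrier in electronic energy above the separated molecules at ωB97M-V/def2-TZVP//B3LYP-D3(BJ)/def2-SVP in the gas phase goes with the shorter C5-C9 distance at the transition state.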